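Question: for the addition of `[CH2:4]=[N+:6]([O-:9])CC` to `[CH2:8]=[CH:2]CC#N`, follow the changing bonds along the computed path and say where the transition state lies and what the barrier is.

The bonds change in a ring of five atoms: C4, N6 and O9 come from the first molecule, C2 and C8 from the second. In `CC[N+:6](=[CH2:4])[O-:9]` the methylene carbon C4 is drawn with a double bond to N6, which carries a formal positive charge and an ethyl group, and O9 on N6 carries the formal negative charge. In `N#CC[CH:2]=[CH2:8]` the carbon C2 bears the cyanomethyl group and is drawn with a double bond to the methylene end C8. The product `CC[N:6]1[CH2:4][C@@H:2](CC#N)[CH2:8][O:9]1` is a saturated ring in which both formal charges are gone. Two bonds form: C4-C2 is a new bond between carbons, and O9-C8 is a new bond between oxygen and carbon. C4-N6 drops to a single bond, and C2-C8 drops to a single bond as well. The whole change is `CC[N+:6](=[CH2:4])[O-:9].N#CC[CH:2]=[CH2:8]>>CC[N:6]1[CH2:4][C@@H:2](CC#N)[CH2:8][O:9]1`, and the transition state has the endo shape.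

Three things are open. How are the bond changes spread along the path? Where on it does the transition state lie? How high is the barrier?

Two conventions come before any number. As to the bonds, by bond order is meant the Wiberg bond order in the IAO basis, by charge the IAO charge. As to the energies, unless something else is named, an energy here is an electronic energy at B3LYP-D3(BJ)/def2-SVP in the gas phase, and a barrier is counted from the complex of the two partners.

The walk starts at the reactant end, where the thing to look at is the distance across each of the two open sides of the ring. 1% into the stretch of the path in which the bonds change, the electronic energy at B3LYP-D3(BJ)/def2-SVP in the gas phase stands at 4.0 kcal/mol above the complex of the two partners; C4-C2 is 2.74 Å long (bond order 0.06), O9-C8 is 2.51 Å long (0.08).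

The next thing to ask is how the path is built as a whole. In the calculation, along the path the bonds change in one stage. For each new bond there is a mark of its own on this path: C4-C2 reaches half of its change at 55% of the stretch of the path in which the bonds change, and O9-C8 reaches half of its change at 58% of that stretch.

Now the position of the top. On the computed path the transition state comes at 50% of that stretch. A second measure looks at the bonds themselves: judged by how far the bond changes have come, the transition state is central.

The height comes next. The path's own top corresponds to a 14.2 kcal/mol barrier in electronic energy above the complex of the two partners at B3LYP-D3(BJ)/def2-SVP in the gas phase. A single-point energy on the same geometries yields a 17.6 kcal/mol barrier in electronic energy above the complex of the two partners at ωB97M-V/def2-TZVP//B3LYP-D3(BJ)/def2-SVP in the gas phase.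

What remains is the product end, where the two former gaps are to be inspected again as sides of a closed ring, along with the energy there. 96% into the stretch of the path in which the bonds change, the electronic energy at B3LYP-D3(BJ)/def2-SVP in the gas phase stands at 13.3 kcal/mol below the complex of the two partners; C4-C2 is 1.62 Å long (bond order 0.93), O9-C8 is 1.60 Å long (0.87).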